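The forecaster thought at once of a cyano group handed from nitrogen to oxygen. The reactant is `C[C:8]1=[C:4]([CH:7]=[O:2])[N:3]1[C:5]#N`, a three-membered ring made of C8, C4 and N3. N3 bears the cyano carbon C5, and C4 bears the formyl group made of C7 and O2. The product is `C[C:8]1=[N:3][C:4]/1=[CH:7]\[O:2][C:5]#N`, where the cyano group hangs on O2. Between the two drawings O2-C5 forms and N3-C5 breaks. The other bonds shift to suit: C8-N3 rises to a double bond, C8-C4 drops to a single bond, C4-C7 rises to a double bond, and C7-O2 drops to a single bond. The reacting atoms N3, C4, C7, O2 and C5 make a ring of five atoms at the transition state.

The forecaster reasoned that the small ring of the reactant, with its double bond next to the nitrogen lone pair, was an uncomfortable arrangement of electrons. It reasoned that the product would be rid of this, with one double bond moved onto nitrogen and the other placed outside the ring. The step was therefore expected to release a good deal of energy. From that the forecaster inferred a transition state that should look like the reactant, with the bond from nitrogen to the cyano carbon stretched only somewhat and the new bond to oxygen still long. The forecaster judged that the uneasy reactant should bring the barrier down against an ordinary cyanamide, and it expected a climb that could be managed.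

The saddle point and the energies are the RGD1 data set's: electronic energies at B3LYP-D3/TZVP in the gas phase, each side as the set optimised it. The set assigned the saddle point to this reaction with a trained classifier and reports no path followed from it at a DFT level. Bond orders (Wiberg, IAO basis) and IAO charges are ours, at B3LYP-D3(BJ)/def2-SVP on the set's geometries.

Geometry comes first. The calculation gives O2-C5 at 1.57 Å and N3-C5 at 1.66 Å at the transition state. The bond orders of the two bonds to the cyano carbon come next: the calculation gives O2-C5 with a bond order of 0.71 and N3-C5 with a bond order of 0.67. On how much of its change each has made: O2-C5 has made 61% of its change in bond order, and N3-C5 has made 44% of its change in bond order. For the pair, the two forming and breaking bonds have made 53% of their change in bond order on average. The four bonds of the skeleton are part of the picture too. In the ring the calculation gives C8-N3 with a bond order of 1.34 and C8-C4 with a bond order of 1.29. In the side arm it gives C4-C7 with a bond order of 1.49 and C7-O2 with a bond order of 1.26. Over all six bonds the calculation gives a synchronicity of 0.84 at the transition state. The charges it finds are 0.22 e on C5 at the transition state, -0.22 e on N3 and -0.27 e on O2.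

Now the energies. The calculation gives a barrier of 56.5 kcal/mol above the reactant. For the balance between the two sides it gives a reaction energy of -1.7 kcal/mol. At this level the calculation finds less energy released than was forecast. For the way back it gives a reverse barrier of 58.2 kcal/mol above the product.

That leaves the four items to be checked one by one. On the new bond to oxygen: the blind forecast of 2.00 Å for O2-C5 at the transition state is 0.43 Å longer than the calculated value. On the bond to nitrogen: the forecast of 1.85 Å for N3-C5 is 0.19 Å longer than the calculated value. On the look of the saddle point: the blind forecast that the transition state would be early does not hold: the saddle point is central. On the height of the climb: the blind forecast of 22.0 kcal/mol for the barrier lies 34.5 kcal/mol under the calculated value.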